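`C[C:6](C)=[C:1]=O.C[C:5]#[C:4]Br`

Find the two bonds that have to be made, C6-C4 and C1-C5, and the two whose order has to change, C6-C1 and C5-C4, in the reaction as drawn: `C[C:6](C)=[C:1]=O.C[C:5]#[C:4]Br>>C[C:6]1(C)[C:1](=O)[C:5](C)=[C:4]1Br`. As drawn, from left to right, this step is a [2+2] cycloaddition of a ketene with an alkyne to a cyclobutenone.

What are you looking at on the left? The ketene `C[C:6](C)=[C:1]=O` is a row of three heavy atoms, C6, C1 and oxygen, joined by two double bonds. C6 carries two methyl groups, and C1 carries nothing beyond those two double bonds. Its partner, the alkyne `C[C:5]#[C:4]Br`, has a triple bond between C5 and C4, with a methyl group on C5 and a bromine atom on C4. You will find no hydrogen directly on any of these four carbons.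

Which end meets which? Read the labels. C6, the ketene carbon with the two methyl groups, bonds to C4, the alkyne carbon with the bromine. C1, the middle carbon of the ketene, bonds to C5, the alkyne carbon with the methyl group. Count the neighbours of C1: it has two in the ketene, C6 and oxygen, and three once C5 is attached. C4 goes the same way, from C5 and bromine to those two plus C6.

Does any bond break outright? None does. C6-C1 drops to a single bond, and C5-C4 drops to a double bond.

What is new on the right? It is a four-membered ring, `C[C:5]1=[C:4](Br)[C:6](C)(C)[C:1]1=O`, made of C6, C1, C5 and C4. The ring has a ketone at C1, a carbon with two methyl groups at C6, and a double bond between C5 and C4, which still bear their methyl group and bromine atom.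

Both barriers are electronic energies in the gas phase, counted from the separated molecules, on geometries from B3LYP-D3(BJ)/def2-SVP. This step's barrier is 28.2 kcal/mol at M06-2X/def2-TZVP and 27.7 kcal/mol at ωB97M-V/def2-TZVP: it moves by -0.5 kcal/mol. Among the 70 steps of its class computed alike the median move is -0.8 kcal/mol; between -1.5 kcal/mol and +0.3 kcal/mol lie eight of ten: this step lies inside that span. For a next step of this class computed alike: add the class's median to the barrier at M06-2X/def2-TZVP and allow for 1.1 kcal/mol: in eight of ten or more of these steps the sum lay that near the barrier at ωB97M-V/def2-TZVP. On this step itself 28.2 kcal/mol with the median added gives 27.4 kcal/mol, 0.3 kcal/mol from the 27.7 kcal/mol at ωB97M-V/def2-TZVP: within that allowance; with nothing added the two barriers lie 0.5 kcal/mol apart; this step is one of the 70 steps counted.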